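`COC[C:3]1=[C:9](C)[CH2:1][S:4](=O)(=O)[CH2:8]1`

The bonds to break are C1-S4 and C8-S4, and three carbon-carbon bonds change their order, C1-C9, C3-C8 and C9-C3, in this reaction: `COC[C:3]1=[C:9](C)[CH2:1][S:4](=O)(=O)[CH2:8]1>>COC[C:3]([C:9](C)=[CH2:1])=[CH2:8].O=[S:4]=O`. As drawn, from left to right, this step is a cheletropic loss of sulfur dioxide from a 3-sulfolene to a diene. The reactant `COC[C:3]1=[C:9](C)[CH2:1][S:4](=O)(=O)[CH2:8]1` is a five-membered ring of four carbons and one sulfur. Going round it, C3 is double-bonded to C9, C9 is joined to the methylene carbon C1, C1 is joined to S4, S4 is joined to the methylene carbon C8, and C8 closes the ring at C3. S4 carries two oxygens, each by a double bond, and its other two neighbours are C1 and C8. C3 bears a methoxymethyl group, an ether side chain attached through its own methylene carbon. C9 bears a methyl group. C1 and C8 carry two hydrogens each and no other group. C1 is attached to the methyl-bearing carbon and C8 to the carbon with the ether chain, so the two halves of the ring carry different groups and the bonds C1-S4 and C8-S4 are not alike as drawn. When these two bonds break, S4 is lost with its two oxygens as sulfur dioxide, `O=S=O`, and the ring is opened. C1-C9 rises to a double bond, C3-C8 rises to a double bond, and C9-C3 drops to a single bond. The organic product is the open-chain diene `[CH2:1]=[C:9](C)[C:3](=[CH2:8])COC`, with C1 and C8 as its two methylene ends. Geometries from B3LYP-D3(BJ)/def2-SVP; on them electronic energies in the gas phase, barriers from the reactant at its lowest located minimum. +2.3 kcal/mol: by so much this step's barrier moves from M06-2X/def2-TZVP, 33.8 kcal/mol, to ωB97M-V/def2-TZVP, 36.1 kcal/mol. For that change the class's median is +2.1 kcal/mol over 477 steps computed alike; eight of ten lie between +1.7 kcal/mol and +2.7 kcal/mol; this step lies inside that span. Add the class's median to a barrier at M06-2X/def2-TZVP: in eight of ten or more of these steps the sum lay within 0.6 kcal/mol of the barrier at ωB97M-V/def2-TZVP; on a next step of the class allow for as much. On this step itself 33.8 kcal/mol with the median added gives 35.9 kcal/mol, 0.2 kcal/mol from the 36.1 kcal/mol at ωB97M-V/def2-TZVP: within that allowance.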